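Let us read the two molecules as they are drawn, you and I. One partner is `C=C[C:5]#[N+:9][O-:8]`. Its reacting carbon C5 carries a vinyl group on one side and is triply bonded to N9 on the other; N9 bears a formal positive charge, and O8, joined to N9, bears the formal negative charge. The other partner is `O=C1C=CC(=O)N1C[CH:1]=[CH2:6]`. What sits next to its reacting atoms? C6 is a terminal methylene carbon, and C1 holds one hydrogen and a methylene group that links it to the nitrogen of an imide ring. That ring has two carbonyl groups and a carbon-carbon double bond of its own, and as drawn it passes unchanged into the product.

The product is `C=C[C:5]1=[N:9][O:8][C@@H:1](CN2C(=O)C=CC2=O)[CH2:6]1`. Compare it with the partners and you can list the changes. C5-C6 forms and O8-C1 forms, two new bonds. C5-N9 drops to a double bond, and C6-C1 drops to a single bond. The reacting atoms C5, N9, O8, C1 and C6 form a ring of five atoms at the transition state. C1 becomes a stereocentre in the product, with the ring oxygen and the methylene link to the imide on it.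

What is still open? Where on the path does the transition state lie? Do the bonds change in one go or in several? How high is the climb, and where does the energy stand near the product end?

Two conventions before any number: bond orders are Wiberg bond orders in the IAO basis, and the level is B3LYP-D3(BJ)/def2-SVP in the gas phase and the energies are given in electronic energy, unless something else is named; a barrier is counted from the complex of the two partners.

Now walk the path from the reactant end, and keep your eyes on the two gaps that have to close. In the calculation, at 1% of the stretch of the path in which the bonds change the electronic energy at B3LYP-D3(BJ)/def2-SVP in the gas phase is 8.1 kcal/mol above the complex of the two partners, with C5-C6 at 2.58 Å (bond order 0.06), O8-C1 at 2.66 Å (0.05).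

Where is the top of the climb? Going on along the path, the transition state comes at 31% of the stretch of the path in which the bonds change, and judged by how far the bond changes have come, the transition state is early. Look at the same two distances at that place: at 31% of the stretch of the path in which the bonds change the electronic energy at B3LYP-D3(BJ)/def2-SVP in the gas phase is 14.3 kcal/mol above the complex of the two partners, with C5-C6 at 2.17 Å (bond order 0.31), O8-C1 at 2.41 Å (0.20).

How high is that, stated as a barrier? The path's own level yields a barrier in electronic energy above the complex of the two partners at B3LYP-D3(BJ)/def2-SVP in the gas phase that comes to 14.3 kcal/mol. On the same geometries, the second level yields a barrier in electronic energy above the complex of the two partners at ωB97M-V/def2-TZVP//B3LYP-D3(BJ)/def2-SVP in the gas phase that comes to 17.5 kcal/mol.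

Is there more than one episode of bond change? As for the shape of the path, along the path the bonds change in one stage. For each of the two new bonds you can ask where its midpoint lies: C5-C6 is half changed at 43% of the stretch of the path in which the bonds change, and O8-C1 is half changed at 56% of that stretch.

What remains is the product end. Look once more at the carbon-carbon contact and the oxygen-carbon contact, and at the energy that goes with them: at 97% of the stretch of the path in which the bonds change the electronic energy at B3LYP-D3(BJ)/def2-SVP in the gas phase is 27.7 kcal/mol below the complex of the two partners, with C5-C6 at 1.53 Å (bond order 0.97), O8-C1 at 1.66 Å (0.81).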